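`N/[CH:5]=[C:1](/O)[N:8]=[CH2:3]`

Which bonds have to be made and broken among C5, C3, C1 and N8 in `N/[CH:5]=[C:1](/O)[N:8]=[CH2:3]>>N[C@H:5]1[CH2:3][N:8]=[C:1]1O`? The steps classed with this one are steps that start from one molecule, taken from a public data set and computed anew; they share one pattern of bonds with it: a carbon-carbon bond forms, a carbon-nitrogen single bond becomes a double bond, a carbon-carbon double bond becomes a single bond and a carbon-nitrogen double bond becomes a single bond. For the class it counts which bonds change and which of them share an atom, nothing else in the molecule; no member has more than 10 non-hydrogen atoms.

What is the reactant? It is an open chain whose reacting atoms run in the order C5, C1, N8, C3, with the double bonds C1-C5 and C3-N8 joined by the single bond C1-N8.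

What sits on these atoms? C5 carries an amino group and one hydrogen, C1 carries a hydroxyl group, and C3 is a methylene end with two hydrogens. N8 carries no substituent. Across the C1-C5 double bond, the amino group stands on the same side as N8 and opposite the hydroxyl group.

What changes between the drawn structures? One bond forms outright and none is lost. The two ends of the chain are joined as C5-C3 forms. C1-C5 drops to a single bond, C1-N8 rises to a double bond and C3-N8 drops to a single bond.

What is new in the product? It is a four-membered ring. C5 is now a stereocentre, drawn in one configuration, with the amino group and one hydrogen outside the ring, and C3 is a ring methylene group.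

Barriers from the minimum at the reactant end of the path, in electronic energy, in the gas phase, on geometries optimised at B3LYP-D3(BJ)/def2-SVP. -3.9 kcal/mol: by so much this step's barrier moves from B3LYP-D3(BJ)/def2-SVP, 43.5 kcal/mol, to ωB97M-V/def2-TZVP, 39.6 kcal/mol. In its class, 289 steps computed alike, the same change comes to -0.8 kcal/mol in the median and to between -3.4 kcal/mol and +0.7 kcal/mol in eight of ten: this step lies under the lower end of that span. Here the allowance outweighs the class's median move, -0.8 kcal/mol; take the barrier at B3LYP-D3(BJ)/def2-SVP of a next step computed alike and add the median of its class; the barrier at ωB97M-V/def2-TZVP should lie within 2.6 kcal/mol of that: eight of ten or more of the counted steps lay inside. Left as it stands, this step's 43.5 kcal/mol at B3LYP-D3(BJ)/def2-SVP lies 3.9 kcal/mol from its barrier at ωB97M-V/def2-TZVP; adding the median gives 42.7 kcal/mol and leaves 3.1 kcal/mol: outside the allowance. This step is itself among the 289 steps counted.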